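Take the ring of atoms in which the bonds change, and read it from the reaction as drawn: `C[Si](C)(C)C[C@@H:7]1[CH:2]=[CH:5][CH2:3][O:1][S@:9]1=O>>C[Si](C)(C)C/[CH:7]=[CH:2]/[CH:5]=[CH2:3].O=[S:9]=[O:1]`. As drawn, from left to right, this step is a retro-hetero-Diels-Alder loss of sulfur dioxide from a sultine to a diene. Go round the ring of the sultine with me. You start at sulfur, S9, which carries an oxygen outside the ring and is bonded to C7 and to the ring oxygen O1. O1 is bonded to C3, a methylene carbon. C3 is bonded to C5, C5 is joined to C2 by the ring's one carbon-carbon double bond, and C2 is bonded to C7. What sits at C7? One hydrogen and a trimethylsilylmethyl group. Which bonds must go? Two: C7-S9 breaks and C3-O1 breaks. What do you get in their place? In the diene, C7-C2 rises to a double bond, C5-C3 rises to a double bond, and C2-C5 drops to a single bond. C7 now bears the trimethylsilylmethyl group on a trans double bond, and C3 is a terminal methylene. O1-S9 rises to a double bond, and O1 ends up as an oxygen of sulfur dioxide, the other product. The two barriers are taken from the reactant at its lowest located minimum; one level serves throughout, B3LYP-D3(BJ)/def2-SVP in the gas phase, for geometries and harmonic frequencies too; in this class one molecule passes through the saddle point. Zero-point energy is what a molecule's vibrations keep at absolute zero; a barrier takes in its change from starting point to saddle point. This step's barrier goes from 19.2 kcal/mol in electronic energy to 17.3 kcal/mol with zero-point energy: by -1.9 kcal/mol. 324 steps counted for the class: a median correction of -1.7 kcal/mol, four in five between -1.9 kcal/mol and -1.5 kcal/mol; this step's correction lies at the lower end of that range. To estimate a further step of this class, take 1.7 kcal/mol off its electronic barrier and expect to be within 0.2 kcal/mol, as for at least four in five counted steps. 19.2 kcal/mol less 1.7 kcal/mol leaves 17.5 kcal/mol; computed: 17.3 kcal/mol; the gap, 0.2 kcal/mol, lies inside the margin.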